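Which bonds break in this step, and what becomes of its barrier between two kinds of calculation: `O=C[C@]1(c2ccccc2)C[C@@H:8]2[C:6](=O)[O:4][C@H:9]1[CH:5]=[CH:7]2>>O=[C:6]=[O:4].O=C[C@]1(c2ccccc2)C[CH:8]=[CH:7][CH:5]=[CH:9]1`?

Bonds to be made: none between atoms that stand apart in the reactant. Bonds to be broken: C8-C6 and C9-O4.

The step drawn here, read from left to right, is a retro-Diels-Alder loss of carbon dioxide from the bicyclic adduct of a 2-pyrone and an alkene.

Take the reactant first. Two bridgehead carbons are linked by three bridges of two atoms each. The bridgeheads are C8 and C9, and each carries one hydrogen. One bridge is the lactone unit: C6 is bonded to C8 and bears a carbonyl oxygen, and O4 is bonded to C9. The second bridge is the alkene, with C7 on C8, C5 on C9, and a double bond between C7 and C5. The third bridge is a methylene group on C8 and a quaternary carbon on C9, and that quaternary carbon bears a phenyl group and a formyl group.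

With C8-C6 and C9-O4 broken, C6 departs with O4 and its carbonyl oxygen as carbon dioxide, `O=[C:6]=[O:4]`, and O4-C6 rises to a double bond. What remains is a six-membered carbon ring, a diene, `O=C[C@@]1(c2ccccc2)[CH:9]=[CH:5][CH:7]=[CH:8]C1`. C8-C7 and C5-C9 each rise to a double bond, and C7-C5 drops to a single bond. C8 and C9 now each bear one hydrogen and one double bond.

On geometries from B3LYP-D3(BJ)/def2-SVP throughout: electronic energies in the gas phase, with barriers from the reactant at its lowest located minimum.

This step's barrier reads 32.1 kcal/mol at B3LYP/def2-SVP and 31.8 kcal/mol at B3LYP-D3(BJ)/def2-SVP, a move by -0.3 kcal/mol.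

Of its class 244 steps are computed alike: for them that move has a median of -0.3 kcal/mol, and eight of ten lie between -0.7 kcal/mol and +0.2 kcal/mol: this step lies inside that span.

A small median move, -0.3 kcal/mol: the allowance is what to mind; what carries over to a next step computed alike is the barrier at B3LYP/def2-SVP plus the class's median, with an allowance of 0.5 kcal/mol, as an estimate of the barrier at B3LYP-D3(BJ)/def2-SVP: of the steps counted, eight of ten or more bear that out.

Left as it stands, this step's 32.1 kcal/mol at B3LYP/def2-SVP lies 0.3 kcal/mol from its barrier at B3LYP-D3(BJ)/def2-SVP; the class's median added gives a sum of 31.8 kcal/mol, 0.0 kcal/mol away: within the allowance.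

This step is itself among the 244 steps counted. On the same geometries the more reliable ωB97M-V/def2-TZVP gives this step a barrier of 39.1 kcal/mol.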